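What barrier does each level of theory give for the step `COC(=O)[CH:4]=[N+:1]=[N-:3].Clc1cccc(C[C:7]#[CH:2])c1>>COC(=O)[C@@H:4]1[N:1]=[N:3][CH:2]=[C:7]1Cc1cccc(Cl)c1`, and how far do the numbers differ from level to level?

Two bonds have to be made: C4-C7 and N3-C2. No bond is drawn as breaking outright, but C4-N1 drops to a single bond. C7-C2, drawn as a triple bond in the starting material, is a double bond in the product. The ester group stays on C4, and the methylene group carrying the chlorophenyl ring stays on C7. The product ring has five atoms: C4, N1, N3, C2 and C7. As drawn, from left to right, this step is a 1,3-dipolar cycloaddition of a diazo compound to an alkyne.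

The saddle point and the minima on both sides were optimised at B3LYP-D3(BJ)/def2-SVP, and every other level is a single point on those geometries. At the saddle point the reacting atoms form a ring of five atoms, and the ester carbonyl group is s-trans to the C4-N1 bond. What barrier does each level assign to this saddle point? What reaction energy does each level assign to the step? How far does each barrier shift from the value at the geometry's own level?

For the energies, unless something else is named, barriers are counted from the separated molecules and given in electronic energy, in the gas phase, at B3LYP-D3(BJ)/def2-SVP. The geometry's own level gives a 12.6 kcal/mol barrier above the separated molecules, in electronic energy at B3LYP-D3(BJ)/def2-SVP in the gas phase. The first single point yields a 16.6 kcal/mol barrier above the separated molecules, in electronic energy at B3LYP-D3(BJ)/def2-TZVP//B3LYP-D3(BJ)/def2-SVP in the gas phase. The second yields a 15.6 kcal/mol barrier above the separated molecules, in electronic energy at M06-2X/6-31G(d)//B3LYP-D3(BJ)/def2-SVP in the gas phase. The third puts the saddle point at an 18.0 kcal/mol barrier above the separated molecules, in electronic energy at ωB97X-D/6-311+G(d,p)//B3LYP-D3(BJ)/def2-SVP in the gas phase. The series closes with a 20.2 kcal/mol barrier above the separated molecules, in electronic energy at ωB97X-D/def2-TZVP//B3LYP-D3(BJ)/def2-SVP in the gas phase.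

Now the reaction energies, in the same order of levels. The step starts with a reaction energy that comes to -49.7 kcal/mol between the separate, relaxed molecules of the two sides, in electronic energy at B3LYP-D3(BJ)/def2-SVP in the gas phase. The first single point yields a reaction energy that comes to -42.5 kcal/mol between the separate, relaxed molecules of the two sides, in electronic energy at B3LYP-D3(BJ)/def2-TZVP//B3LYP-D3(BJ)/def2-SVP in the gas phase. Next comes a reaction energy that comes to -53.2 kcal/mol between the separate, relaxed molecules of the two sides, in electronic energy at M06-2X/6-31G(d)//B3LYP-D3(BJ)/def2-SVP in the gas phase. The third single point yields a reaction energy that comes to -51.4 kcal/mol between the separate, relaxed molecules of the two sides, in electronic energy at ωB97X-D/6-311+G(d,p)//B3LYP-D3(BJ)/def2-SVP in the gas phase. The series closes with a reaction energy that comes to -48.5 kcal/mol between the separate, relaxed molecules of the two sides, in electronic energy at ωB97X-D/def2-TZVP//B3LYP-D3(BJ)/def2-SVP in the gas phase.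

Now the shifts of the barrier from the geometry's own level, again in the same order. For the first single point, going from B3LYP-D3(BJ)/def2-SVP to B3LYP-D3(BJ)/def2-TZVP//B3LYP-D3(BJ)/def2-SVP, in electronic energy in the gas phase, raises the barrier, counted from the separated molecules, by 4.0 kcal/mol. For the second, going from B3LYP-D3(BJ)/def2-SVP to M06-2X/6-31G(d)//B3LYP-D3(BJ)/def2-SVP, in electronic energy in the gas phase, raises the barrier, counted from the separated molecules, by 3.0 kcal/mol. For the third, going from B3LYP-D3(BJ)/def2-SVP to ωB97X-D/6-311+G(d,p)//B3LYP-D3(BJ)/def2-SVP, in electronic energy in the gas phase, raises the barrier, counted from the separated molecules, by 5.4 kcal/mol. For the closing one, going from B3LYP-D3(BJ)/def2-SVP to ωB97X-D/def2-TZVP//B3LYP-D3(BJ)/def2-SVP, in electronic energy in the gas phase, raises the barrier, counted from the separated molecules, by 7.6 kcal/mol.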